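`C[C:2]1(C)[C:9](=O)[O:7][C@@H:1]1c1ccoc1>>C[C:2](C)=[CH:1]c1ccoc1.O=[C:9]=[O:7]`

`C[C:2]1(C)[C:9](=O)[O:7][C@H:1]1c1ccc(Br)cc1>>C[C:2](C)=[CH:1]c1ccc(Br)cc1.O=[C:9]=[O:7]`

The two reactions shown share their class: either one, taken from left to right as drawn, is a loss of carbon dioxide from a beta-lactone ([2+2] cycloreversion to an alkene).

The group on C1 is the one change to note: a 3-furyl group in the 3-furyl member, a 4-bromophenyl group in the 4-bromophenyl member. Left-hand side, both members: one molecule, with a four-membered ring of C1, O7, C9 and C2. C1 carries a hydrogen and the group, C2 carries two methyl groups, and C9 is the carbonyl carbon of the ring ester, bonded to O7. Right-hand side, both members: two molecules, an alkene and carbon dioxide. The alkene holds C1 and C2; carbon dioxide holds C9 and O7. Bond changes, told once for both: C2-C9 breaks and C1-O7 breaks, so the ring is gone. C2-C1 rises to a double bond, and O7-C9 rises to a double bond. Position of the group: on the left-hand side it sits directly on C1, the ring atom whose bond to O7 breaks. On the right-hand side it sits directly on C1 again, now an alkene carbon. Inside the group, the bromine is para to the ring carbon bonded to C1; in the furan ring, one ring carbon separates the oxygen from that carbon.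

Structures are not part of the comparison: reactants and products are the gas-phase ones in both media; two reaction energies within 1.0 kcal/mol of each other are too close to call; otherwise the more negative one is named as the lower; one definition serves both members: right-hand side less left-hand side, taken between the separate, relaxed molecules of the two sides; neither the kind of energy nor the level changes: each number is an electronic reaction energy at B3LYP-D3(BJ)/def2-SVP.

In the gas phase the reaction energy of the 3-furyl member is -11.6 kcal/mol and that of the 4-bromophenyl member -10.4 kcal/mol, so that the 3-furyl member lies 1.2 kcal/mol lower.

The 3-furyl member's reaction energy in a conductor-like polarizable continuum model of acetonitrile amounts to -9.3 kcal/mol, the 4-bromophenyl member's to -7.9 kcal/mol: the 3-furyl member is lower in reaction energy by 1.4 kcal/mol.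

Subtracting the 3-furyl member's reaction energy from the 4-bromophenyl member's gives the energy of a formal exchange: the 4-bromophenyl member's reaction forwards, the 3-furyl member's backwards.

The step from the gas phase to the conductor-like model of acetonitrile changes the reaction energy of the 3-furyl member by +2.3 kcal/mol and that of the 4-bromophenyl member by +2.5 kcal/mol; the difference reads +1.2 kcal/mol in the gas phase and +1.4 kcal/mol in the conductor-like model of acetonitrile and so changes by 0.2 kcal/mol.

For this class the count runs over 196 pairs, which draw on 106 reactions: this change of medium shifts a reaction energy by 2.7 kcal/mol and the difference within a pair by 0.6 kcal/mol, median sizes; in eight pairs out of ten the difference changes by at most 1.0 kcal/mol; a lower member can be named in the gas phase in 140 pairs: in the conductor-like model of acetonitrile the same member is lower in 120, the other in none, and the call is too close in 20; this pair is part of that count.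

If a further pair from the class is to be judged, the difference in the gas phase is kept as the estimate in the conductor-like model of acetonitrile, with 1.0 kcal/mol either way covering eight cases out of ten; of the 140 ranked pairs the ranking survives in 120; for a single reaction energy the median shift is 2.7 kcal/mol, two times the difference's 0.6 kcal/mol or more; the counts compare one setting with the other and give no verdict on the continuum model.

The rule, applied to this pair, misses by 0.2 kcal/mol, within the 1.0 kcal/mol allowed; the ranking is the same both times: the 3-furyl member lies lower in the gas phase and in the conductor-like model of acetonitrile.

How often such an estimate holds was counted on some computed cases of the class; for further cases it may hold less often.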